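Study notes, one step, starting from what is drawn: `[CH2:9]=[O+:2][O-:3].CSc1ccc([CH:4]=[CH2:1])cc1>>CSc1ccc([C@H:4]2[O:3][O:2][CH2:9][CH2:1]2)cc1`. Partner A is `[CH2:9]=[O+:2][O-:3]`, which bears O2, O3 and C9, and partner B is `[CH2:1]=[CH:4]c1ccc(SC)cc1`, which bears C1 and C4. In partner A, the methylene carbon C9 is double-bonded to O2, which carries the formal positive charge, and O2 is joined to the terminal O3, which carries the formal negative charge. In partner B, C1 is the terminal methylene of the vinyl group and is double-bonded to C4. C4 bears the aryl ring, and a methylthio group stands para to it on that ring.

The step drawn here, read from left to right, is a 1,3-dipolar cycloaddition of a carbonyl oxide to an alkene.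

Two new bonds form, C9-C1 and O3-C4. C9-O2 drops to a single bond, and C1-C4 drops to a single bond as well. The product carries a five-membered ring with the two oxygens side by side.

The forecaster reasoned that the para methylthio group would feed electrons through the ring into the vinyl group. C1 should then act as the nucleophilic end of the alkene, and positive charge at C4 should spread into the ring. The forecaster thought that C9 would be the electrophilic carbon of partner A and that O3 would be its nucleophilic end. C1 should therefore attack C9 first, and O3 should close onto C4 later. The forecaster pictured C9-C1 further along than O3-C4 at the transition state and pictured the O3-C4 distance as the greater of the two. The forecaster judged that the partners would have a narrow frontier gap and that this gap would keep the barrier from the separated molecules down.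

Now the saddle point itself. The one found here is the exo one, and it carries a single imaginary frequency of 108i cm-1. How long are the forming bonds there? The optimised structure has 2.50 Å for C9-C1 and 2.63 Å for O3-C4 at the transition state. For the carbon-carbon distance, the forecast of 2.08 Å for C9-C1 is 0.42 Å shorter than the calculated value. The forecast of 2.45 Å for O3-C4 is 0.18 Å shorter than the calculated value. For scale, the finished ring has C9-C1 measuring 1.54 Å at the product end of the path and O3-C4 measuring 1.43 Å.

Next, how far each bond has come. By bond order is meant the Wiberg bond order in the IAO basis, by charge the IAO charge, at B3LYP-D3(BJ)/def2-SVP. The forming bonds carry a bond order of 0.17 for C9-C1 at the transition state and a bond order of 0.11 for O3-C4. The bonds drawn double in the partners show a bond order of 1.46 for C9-O2 and a bond order of 1.72 for C1-C4. C9-C1 has covered 17% of the way to its product bond order, and O3-C4 has covered 10% of the way to its product bond order. On average the two forming bonds stand at 14% of their change in bond order, and this is an early transition state. As for the sequence of the two forming bonds, the blind forecast that C9-C1 would be further along than O3-C4 at the transition state has the numbers leaning in its favour: they put C9-C1 ahead, though not by enough on every measure for a firm call.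

Now the energies, and one convention: unless something else is named, an energy here is an electronic energy at ωB97M-V/def2-TZVP on geometries from B3LYP-D3(BJ)/def2-SVP in the gas phase, and a barrier is counted from the separated molecules. What does bending the partners into shape cost? The bill opens with 2.0 kcal/mol of electronic energy to distort partner A into its transition-state shape at B3LYP-D3(BJ)/def2-SVP in the gas phase. Next comes 0.9 kcal/mol of electronic energy to distort partner B into its transition-state shape at B3LYP-D3(BJ)/def2-SVP in the gas phase. Against these stands an electronic interaction energy of -10.5 kcal/mol between the two distorted partners at the transition state at B3LYP-D3(BJ)/def2-SVP in the gas phase.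

How high is the step? The calculation arrives at a -5.2 kcal/mol barrier in electronic energy above the separated molecules at ωB97M-V/def2-TZVP//B3LYP-D3(BJ)/def2-SVP in the gas phase. Beside it stands a 1.8 kcal/mol barrier in electronic energy above the complex of the two partners at ωB97M-V/def2-TZVP//B3LYP-D3(BJ)/def2-SVP in the gas phase. The minus sign means that the saddle point lies below the separated molecules, which first bind to a complex 7.0 kcal/mol below them. The blind forecast of 3.5 kcal/mol for the barrier in electronic energy above the separated molecules at ωB97M-V/def2-TZVP//B3LYP-D3(BJ)/def2-SVP in the gas phase lies 8.7 kcal/mol over the calculated value.

Where does the step end? It closes with a reaction energy of -70.0 kcal/mol in electronic energy between the separate, relaxed molecules of the two sides at ωB97M-V/def2-TZVP//B3LYP-D3(BJ)/def2-SVP in the gas phase.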